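Start with the groups in `Fc1ccc([C:2]2=[CH:7][CH:4]=[CH:6][C@@H:5]2[SiH3:3])cc1>>Fc1ccc([C@@:2]2([SiH3:3])[CH:7]=[CH:4][CH:6]=[CH:5]2)cc1`. On the left, the silyl group sits on C5, and C5 also carries a hydrogen. The neighbouring ring atom C2 carries the fluorophenyl group and no hydrogen. The other ring atoms, C6, C4 and C7, each carry one hydrogen. On the right, the silyl group and the fluorophenyl group both sit on C2, and C5 carries its hydrogen and its two ring neighbours.

The ring is a five-membered carbon ring with two double bonds on both sides of the arrow. What differs is where those double bonds stand. On the left they are C2-C7 and C4-C6; on the right they are C7-C4 and C5-C6. The carbon holding the fluorophenyl group starts as a double-bond carbon and ends as a saturated carbon that holds silicon as well. C5 goes the other way, from a saturated carbon to a double-bond carbon.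

As drawn, from left to right, this step is a [1,5]-sigmatropic shift of a silyl group around a cyclopentadiene ring.

Now count the bonds that have to change. One bond forms, Si3-C2, and one breaks, Si3-C5. Around the ring, C5-C6 rises to a double bond and C7-C4 rises to a double bond, while C2-C7 drops to a single bond and C4-C6 drops to a single bond. C5 and C2 are neighbours in both drawings, so the silyl group moves to the adjacent ring atom.

Several things are open. Does the path stop at an intermediate? Where along the path does the transition state lie, and how high is it? Do the two silicon bonds change together or one after the other? And how do the two ends of the path compare?

For the energies that come next, the level is B3LYP-D3(BJ)/def2-SVP in the gas phase and the energies are given in electronic energy, unless something else is named; a barrier is counted from the minimum at the reactant end of the path. Bond orders are Wiberg bond orders in the IAO basis.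

Take the intermediate first. The path runs in one stage.

On the climb, the thing to watch is silicon and its distance to each of the two ring carbons, with the bond order beside each distance. 24% into the stretch of the path in which the bonds change, the electronic energy at B3LYP-D3(BJ)/def2-SVP in the gas phase stands at 8.7 kcal/mol above the minimum at the reactant end of the path; Si3-C2 is 2.45 Å long (bond order 0.11), Si3-C5 is 1.98 Å long (0.73).

Now the top of the climb. The transition state lies at 56% of the stretch of the path in which the bonds change. Judged by how far the bond changes have come, the transition state is central.

How high is that top? The climb comes out as a 17.1 kcal/mol barrier in electronic energy above the minimum at the reactant end of the path at B3LYP-D3(BJ)/def2-SVP in the gas phase. Beside it stands a 14.5 kcal/mol barrier in electronic energy above the minimum at the reactant end of the path at ωB97M-V/def2-TZVP//B3LYP-D3(BJ)/def2-SVP in the gas phase.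

How do the two silicon bonds compare along the stretch? Si3-C2 reaches half of its change at 54% of the stretch of the path in which the bonds change, and Si3-C5 reaches half of its change at 54% of that stretch.

Over the top, read the same two distances and bond orders again. 73% into the stretch of the path in which the bonds change, the electronic energy at B3LYP-D3(BJ)/def2-SVP in the gas phase stands at 14.0 kcal/mol above the minimum at the reactant end of the path; Si3-C2 is 2.03 Å long (bond order 0.62), Si3-C5 is 2.35 Å long (0.19). At 73% of that stretch the path is not yet at its end: the energy there lies 6.3 kcal/mol above the minimum at the product end of the path. The calculation gives a reaction energy of 7.7 kcal/mol in electronic energy between the minima at the two ends of the path at B3LYP-D3(BJ)/def2-SVP in the gas phase.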